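What could the forecaster see, and what stayed hidden? It saw the structures, the two bonds that change, the level and the medium; it saw no number of any calculation. The step as drawn is `Nc1c2ncn(CC[N:4](CCN3CCCC3)CCC[CH2:6][Br:2])c2ncn1>>[N+:4]1(CCn2c3c(nc2)c(ncn3)N)([CH2:6]CCC1)CCN1CCCC1.[Br-:2]`. The drawing shows a displacement of bromide by an amine of the same chain, which closes a ring. In the reactant N4 bears three carbon chains, and one of them ends in C6, which carries Br2. N4-C6 forms and C6-Br2 breaks. In the product N4 bears a formal positive charge and Br2 is a bromide anion. The new ring in the product counts five atoms.

The first thing to ask is how high the barrier is. The forecaster reasoned that charge separation in the gas phase would be the main source of the barrier. It thought that bromide, as a good leaving group, would lower the barrier. It also judged that the alkyl groups on the nitrogen would help to carry the positive charge. The forecaster argued that closing a five-membered ring would cost little. The forecaster concluded with a single figure for the barrier. And what of the geometry? The forecaster expected a late transition state, with the carbon-bromine bond well stretched and the new nitrogen-carbon bond fairly advanced.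

What stands behind the numbers that answer this? A neural network potential named OrbMol v2 gave coordinates and energies. For the energies, counting starts at the minimum on the reactant side, in gas-phase electronic energy. The computation gives a barrier of 25.0 kcal/mol. The blind guess of 22.0 kcal/mol for the barrier was 3.0 kcal/mol too low. Beside it stands a 4.3 kcal/mol reaction energy, from the first minimum to the last, where the products lie together as an ion pair. The path started from a single starting conformer.

Next come the two changing bonds. Here Wiberg bond orders come from GFN2-xTB. How far have they changed at the saddle point? The computed values are an N4-C6 bond order of 0.35 at the saddle point and a C6-Br2 bond order of 0.52.

Bond orders are one measure; what of the distances? The carbon-bromine bond is the one to check now. Its computed lengths are C6-Br2 measuring 1.95 Å at the reactant end and C6-Br2 measuring 2.54 Å in the transition state. The forecast of 2.60 Å for C6-Br2 turned out 0.06 Å too long. That leaves the nitrogen-carbon bond. The optimised structures give N4-C6 measuring 1.54 Å at the end of the path and N4-C6 measuring 2.01 Å in the transition state. The guess of 2.10 Å for N4-C6 came out 0.09 Å too long. The potential was fitted to ωB97M-V with def2-TZVPD. The reaction energy is uphill only because nothing solvates the ions in the gas phase: in a polar solvent such a ring closure runs downhill, to the ammonium salt.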